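Which bonds have to be made and broken in `[N-:8]=[N+:5]=[O:4].C=CC(=O)OC[CH:7]=[CH2:3]>>C=CC(=O)OC[C@@H:7]1[N:8]=[N:5][O:4][CH2:3]1`?

As drawn, from left to right, this step is a 1,3-dipolar cycloaddition of nitrous oxide to an alkene.

Two bonds form: O4-C3 and N8-C7. No bond breaks as drawn. C3-C7 drops to a single bond, and O4-N5 drops to a single bond as well. Let us look at each molecule in turn. Nitrous oxide is a chain of three atoms, N8, N5 and O4, with N5 in the middle. As drawn, N8 carries a negative formal charge, N5 a positive one, and O4 none. Its two ends, N8 and O4, are the atoms that take up the new bonds. The second molecule is an ester, allyl acrylate, and it has two carbon-carbon double bonds. The one that reacts here is C3-C7, in the allyl part. C3 is a methylene end with two hydrogens. C7 carries one hydrogen and a methylene group, and that methylene group is joined to the ester oxygen. In the product, a ring of five atoms runs from C7 to N8, N5, O4, C3 and back to C7. These ring atoms carry no formal charge. C7, with its hydrogen and its side chain, is drawn as a stereocentre.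

A solvent model enters by single points alone, on the geometries optimised in the gas phase; every barrier here is an electronic energy at B3LYP-D3(BJ)/def2-SVP; each barrier stands above the separated molecules. This step has a barrier of 23.4 kcal/mol in a conductor-like polarizable continuum model of acetonitrile and one of 21.8 kcal/mol in the SMD (solvation model based on density) continuum model of acetonitrile, a shift of -1.6 kcal/mol with the change of model. Looking at all 284 counted steps of this class, the barrier shifts by a median of -1.5 kcal/mol, in eight of ten steps by -1.9 kcal/mol to -1.2 kcal/mol; this step belongs to those counted and lies within that span. For a further step that belongs to this class, its barrier in the conductor-like model of acetonitrile less 1.5 kcal/mol stands for the one in the SMD model of acetonitrile; the margin that goes with the estimate is 0.4 kcal/mol, the span's greatest distance from the median; that margin is on the change of model alone. Worked through for this step, 23.4 kcal/mol less 1.5 kcal/mol equals 21.9 kcal/mol; in the SMD model of acetonitrile the calculation finds 21.8 kcal/mol, a distance of 0.1 kcal/mol, inside the margin; with nothing taken off the gap would be 1.6 kcal/mol.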